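Take the drawing first, and read off which groups sit on the atoms that react: `[O:4]=[CH2:2].CN(O)[C:6](N)([OH:1])[CH2:8]C>>CN(O)[C:6](N)=[O:1].C[CH2:8][CH2:2][OH:4]`. In this step, as in every member of its class, a carbon-carbon bond forms, a hydrogen-oxygen bond forms, a carbon-carbon bond breaks, a hydrogen-oxygen bond breaks, a carbon-oxygen single bond becomes a double bond and a carbon-oxygen double bond becomes a single bond; the members are steps that start from two molecules, all from a public data set and recomputed here. In the steps of one class the same bonds change and the same ones share an atom; the members have at most 10 non-hydrogen atoms.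

What are the two molecules? The small one, `[CH2:2]=[O:4]`, is formaldehyde: C2 carries two hydrogens and a double bond to O4. The other, `C[CH2:8][C:6](N)([OH:1])N(C)O`, is built around C6, a saturated carbon with four different groups on it. Which four? You find a hydroxyl group, O1 with H1; an ethyl group, attached through its methylene carbon C8; a plain amino group; and a nitrogen that bears a methyl group and a hydroxyl group. Both nitrogens and O1 are bonded directly to C6, and C8 is its one carbon neighbour. Neither molecule carries a formal charge.

Which bonds change? The ethyl group passes from C6 to C2: C8-C6 breaks and C2-C8 forms. H1 passes from O1 to O4: H1-O1 breaks and O4-H1 forms. Alongside these, C6-O1 rises to a double bond and C2-O4 drops to a single bond. At the saddle point the reacting atoms form a ring of six atoms.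

What comes out? In `CN(O)[C:6](N)=[O:1]`, a urea, C6 now bears O1 as a carbonyl oxygen between the two nitrogens. In `C[CH2:8][CH2:2][OH:4]`, an alcohol, the new C2-C8 bond ties the ethyl group to C2, and C2 bears O4 as a hydroxyl oxygen with the former H1 on it.

Geometries from B3LYP-D3(BJ)/def2-SVP; on them electronic energies in the gas phase, barriers from the separated molecules. This step's barrier reads 53.0 kcal/mol at B3LYP/def2-SVP and 46.8 kcal/mol at B3LYP-D3(BJ)/def2-SVP, a move by -6.2 kcal/mol. The 119 steps of its class computed alike show -6.4 kcal/mol in the median for that change, eight of ten between -8.1 kcal/mol and -5.0 kcal/mol: this step lies inside that span. To estimate the barrier at B3LYP-D3(BJ)/def2-SVP of a next step computed alike, take its barrier at B3LYP/def2-SVP, add the median of the class and keep 1.7 kcal/mol as allowance; eight of ten or more of the counted steps lay inside. With nothing added this step's barriers at B3LYP/def2-SVP and at B3LYP-D3(BJ)/def2-SVP lie 6.2 kcal/mol apart; the sum with the median, 46.6 kcal/mol, is 0.2 kcal/mol off, within the allowance. This step is itself among the 119 steps counted. This step's barrier is better taken from ωB97M-V/def2-TZVP, which on the same geometries gives 60.1 kcal/mol.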